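`[H]/N=[C:9](/N)[NH:2][N:5]=[C:4]=O`

Student: In this rearrangement, what actually moves, and where along the way does the energy peak?

Start with the bonds. Two have to be made, N2-C4 and C9-N5, and one has to be given up, N2-C9. Here is the reaction with its labels: `[H]/N=[C:9](/N)[NH:2][N:5]=[C:4]=O>>[H]/N=[C:9](/N)[N:5]1[C:4](=O)[NH:2]1`. In the reactant `[H]/N=[C:9](/N)[NH:2][N:5]=[C:4]=O` the chain runs from the amidine carbon C9 to the nitrogen N2, which carries a hydrogen, then on to N5, and N5 is doubly bonded to the carbon C4 of the terminal isocyanate unit. In the product `[H]/N=[C:9](/N)[N:5]1[NH:2][C:4]1=O` a ring of three atoms has appeared, made of N5, C4 and N2, with the carbonyl oxygen still on C4. The amidine carbon now hangs on N5. N2 keeps its hydrogen throughout.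

Read as a drawing, this means that N2 reaches across to C4 while the amidine group is handed from one nitrogen to its neighbour. N5-C4 drops to a single bond in the drawn structures. At the saddle point the reacting atoms N2, C4, N5 and C9 form a ring of four atoms.

That leaves several things open. Do the three bond changes happen as one event or in sequence? Which of them goes first? Where does the top of the path lie, and how high is it?

Two conventions before any values: by bond order is meant the Wiberg bond order in the IAO basis, by charge the IAO charge, and unless something else is named, an energy here is an electronic energy at B3LYP-D3(BJ)/def2-SVP in the gas phase, and a barrier is counted from the minimum at the reactant end of the path.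

Now walk along the path from the reactant end. The place to look at is the gap between N2 and C4, and next to it the link that holds the amidine carbon. In the calculation, at 24% of the stretch of the path in which the bonds change the electronic energy at B3LYP-D3(BJ)/def2-SVP in the gas phase is 32.9 kcal/mol above the minimum at the reactant end of the path, with N2-C4 at 1.79 Å (bond order 0.32), C9-N5 at 2.22 Å (0.02), N2-C9 at 1.45 Å (0.93).

What comes next is the fate of the amidine group. Watch C9 and its distances to the two nitrogens on either side of it. As for the sequence, along the path N2-C9 lags behind N2-C4, and along the path N2-C9 changes before C9-N5. The shape of the whole event is also settled: along the path the bonds change in one stage.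

Where is the summit? The computed path says that the transition state lies at 71% of the stretch of the path in which the bonds change. The height of that summit comes out as a 77.7 kcal/mol barrier in electronic energy above the minimum at the reactant end of the path at B3LYP-D3(BJ)/def2-SVP in the gas phase. A single-point energy on the same geometries yields a 73.7 kcal/mol barrier in electronic energy above the minimum at the reactant end of the path at ωB97M-V/def2-TZVP//B3LYP-D3(BJ)/def2-SVP in the gas phase.

Beyond the summit, look at the small ring and at the new attachment of C9 to N5, and check what remains between C9 and its former partner N2. At the end of the walk, at 100% of the stretch of the path in which the bonds change the electronic energy at B3LYP-D3(BJ)/def2-SVP in the gas phase is 57.8 kcal/mol above the minimum at the reactant end of the path, with N2-C4 at 1.38 Å (bond order 1.02), C9-N5 at 1.59 Å (0.81), N2-C9 at 2.17 Å (0.05).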